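How high is the barrier for the closure `CC(C)/[N:5]=[CH:9]/[C:7](C(F)(F)F)=[N+:4]=[N-:8]>>CC(C)[n:5]1[cH:9][c:7](C(F)(F)F)[n:4][n:8]1`, and what does its transition state look like?

On seeing the two structures, the forecaster pictured the lone pair of N5 reaching for the diazo terminus N8. Let us stay with the structures for a moment and take things in the order a patient reader of them would.

The step drawn here, read from left to right, is a ring closure of an alpha-diazoimine to a 1,2,3-triazole.

Start with what the drawing shows. The open chain has an isopropyl group on N5, and N5 is double-bonded to C9. C9 carries one hydrogen and is joined to C7. C7 bears the trifluoromethyl group and the diazo unit, N4 and N8, with the formal plus charge on N4 and the formal minus charge on N8. The product drawing has no formal charges. Joining N5 to N8 closes a ring of five atoms: N5, C9, C7, N4 and N8. One bond is drawn as forming, N5-N8, and none as breaking.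

Now the forecaster's reasoning. The forecaster reasoned that the closure should be easy because no bond has to break. It argued that the two ends of the chain are already held close to each other. It also reasoned that the new bond would join a nucleophilic lone pair to an electrophilic diazo terminus. The isopropyl group was thought to sit away from C7 and leave the lone pair of N5 ready to attack. The forecaster expected the trifluoromethyl group to pull electron density out of the diazo unit and make N8 more electrophilic. The main cost should be the bending of the chain around C9-C7 and of the diazo group, along with some lost conjugation. The forecaster reasoned that this cost would fix the height of the barrier. The forecaster expected the closure to be strongly exergonic as the ring gains its stabilisation. Such a closure should have an early transition state, with the forming N5-N8 bond still long and the ring only beginning to close.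

Now we can turn to the calculation. Here the level is ωB97M-V/def2-TZVP//B3LYP-D3(BJ)/def2-SVP in the gas phase, energies are told in free energy (harmonic, 1 M) and a barrier is measured from the minimum at the reactant end of the path, save where something else is named.

A first question is what the medium does. At B3LYP-D3(BJ)/def2-SVP, in electronic energy, the SMD (solvation model based on density) continuum model of acetonitrile in place of the gas phase moves the barrier, counted from the minimum at the reactant end of the path, by 0.6 kcal/mol: the two values count as about the same. At B3LYP-D3(BJ)/def2-SVP, in electronic energy, the SMD (solvation model based on density) continuum model of toluene in place of the gas phase moves the barrier, counted from the minimum at the reactant end of the path, by 0.6 kcal/mol: the two values count as about the same.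

For the climb to the saddle point, one set of structures, the saddle point and the minima on both sides as optimised at B3LYP-D3(BJ)/def2-SVP, gives a barrier in free energy (harmonic, 1 M) above the minimum at the reactant end of the path in the gas phase of 5.6 kcal/mol at B3LYP-D3(BJ)/def2-SVP, 9.3 kcal/mol at M06-2X/6-311+G(d,p), 7.7 kcal/mol at ωB97X-D/6-311+G(d,p), 8.3 kcal/mol at ωB97X-D/def2-TZVP and 7.9 kcal/mol at ωB97M-V/def2-TZVP. The blind forecast of 14.0 kcal/mol for the barrier in free energy (harmonic, 1 M) above the minimum at the reactant end of the path at ωB97M-V/def2-TZVP//B3LYP-D3(BJ)/def2-SVP in the gas phase turned out 6.1 kcal/mol too high.

The step ends with a -26.9 kcal/mol reaction energy at ωB97M-V/def2-TZVP//B3LYP-D3(BJ)/def2-SVP in the gas phase, in free energy (harmonic, 1 M), between the minima at the two ends of the path. The path runs in one stage.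

Next comes the geometry of the new bond. The optimised structure has N5-N8 at 2.38 Å at the transition state. The forecast of 2.15 Å for N5-N8 turned out 0.23 Å too short. The finished ring shows N5-N8 at 1.35 Å at the product end of the path.

How far have the bonds come at the top of the climb? By bond order is meant the Wiberg bond order in the IAO basis, by charge the IAO charge, at B3LYP-D3(BJ)/def2-SVP. The transition state has a bond order of 0.26 for N5-N8 at the transition state, beside a bond order of 1.13 for C9-C7 and a bond order of 1.79 for N5-C9. Within the diazo unit there is a bond order of 2.27 for N4-N8. N5-N8 stands at 17% of its change in bond order. The blind forecast that the transition state would be early holds: the transition state is early.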